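Let us begin with what the forecaster could see: two structures and the bonds that change, with the level and the medium named. What it could not see is any number from the calculation. We put the same drawing on the board: `O=C1CC[N+:9](=[CH2:6])[N-:7]1.C[C:3]#[C:8]c1ccc(Cl)cc1>>C[C:3]1=[C:8](c2ccc(Cl)cc2)[CH2:6][N:9]2CCC(=O)[N:7]21`. The step drawn here, read from left to right, is a 1,3-dipolar cycloaddition of an azomethine imine to an alkyne. Partner A is `[CH2:6]=[N+:9]1CCC(=O)[N-:7]1`, which bears C6, N7 and N9, and partner B is `C[C:3]#[C:8]c1ccc(Cl)cc1`, which bears C3 and C8.

Let us read the drawing atom by atom. In partner A, N9 carries the positive formal charge and the exocyclic methylene carbon C6. N7 carries the negative formal charge and sits next to the carbonyl carbon. The ring of partner A has five atoms. In partner B, the triple bond joins C3, which bears the methyl group, to C8, which bears the chlorophenyl group. Two bonds form, C6-C8 and N7-C3. C6-N9 drops to a single bond, and C8-C3 goes from triple to double. The product carries a new ring, fused to the old one through N7 and N9.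

From these structures the forecaster reasoned toward a barrier. The forecaster judged the internal, disubstituted alkyne to be a sluggish partner. It reasoned that a dipole stabilised by acyl conjugation and an unactivated alkyne would make the electronic climb hard. It expected a further free-energy cost, since two molecules would combine into one and give up translational and rotational freedom. The forecaster pictured the soft iminium carbon C6 closing on the aryl-bearing C8 at a shorter distance than N7 on C3. It judged that both distances would lie beyond final bond lengths yet inside van der Waals contact. It expected the alkyne to have started bending only slightly. The forecaster concluded that the transition state would be central.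

Now we turn to the calculation. The optimised structure of the transition state has a single imaginary frequency of 353i cm-1, and the path has a single stage. Before any energy goes on the board, we fix the convention: energies are given in free energy (low modes after Grimme, 1 atm) at PBE0-D3(BJ)/def2-TZVP//B3LYP-D3(BJ)/def2-SVP in the gas phase and a barrier is counted from the separated molecules, unless something else is named. We take the two ends of the path to begin with. The step as a whole carries a -41.3 kcal/mol reaction energy at PBE0-D3(BJ)/def2-TZVP//B3LYP-D3(BJ)/def2-SVP in the gas phase, in free energy (low modes after Grimme, 1 atm), between the separate, relaxed molecules of the two sides.

Which pair of frontier orbitals of the separate partners lies closer? The gap from the HOMO of partner A to the LUMO of partner B at B3LYP-D3(BJ)/def2-SVP, 5.1 eV, is larger than the gap from the HOMO of partner B to the LUMO of partner A at B3LYP-D3(BJ)/def2-SVP, 4.5 eV. Next we split the climb into what it costs to distort each partner and what the distorted pair gives back. The 12.0 kcal/mol of electronic energy to distort partner A, the 13.3 kcal/mol of electronic energy to distort partner B and the electronic interaction energy of -19.0 kcal/mol between them add up to the barrier of 6.3 kcal/mol in electronic energy above the separated molecules at B3LYP-D3(BJ)/def2-SVP in the gas phase. Now the free-energy climb from the separated molecules. The calculation puts it at a 24.0 kcal/mol barrier at PBE0-D3(BJ)/def2-TZVP//B3LYP-D3(BJ)/def2-SVP in the gas phase, in free energy (low modes after Grimme, 1 atm), above the separated molecules. The blind forecast of 27.0 kcal/mol for the barrier in free energy (low modes after Grimme, 1 atm) above the separated molecules at PBE0-D3(BJ)/def2-TZVP//B3LYP-D3(BJ)/def2-SVP in the gas phase came out 3.0 kcal/mol too high.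

We go on to the distances, and we mark the end point of the forming bonds on the board. The path closes with C6-C8 at 1.52 Å at the product end of the path and N7-C3 at 1.39 Å. Back at the top of the climb, the structure has C6-C8 at 2.17 Å at the transition state. The forecast of 2.20 Å for C6-C8 came out 0.03 Å too long, which counts as a hit. The other contact comes with N7-C3 at 2.29 Å. The forecast of 2.45 Å for N7-C3 came out 0.16 Å too long.

We also want a measure of how far each bond has come, and here charges are IAO charges and bond orders are Wiberg bond orders in the IAO basis, at B3LYP-D3(BJ)/def2-SVP. The forming bonds show a C6-C8 bond order of 0.34 at the transition state and an N7-C3 bond order of 0.25. Beside them, the bonds drawn as multiple in the partners show a C6-N9 bond order of 1.40 and a C8-C3 bond order of 2.37. Now the progress along each forming bond: C6-C8 has made 34% of its change in bond order, and N7-C3 has made 23% of its change in bond order. The two forming bonds have made 29% of their change in bond order on average. The motion over the top adds a second measure: C6-C8 makes up 69% of the stretching of the two forming bonds in the imaginary mode, and N7-C3 makes up 31% of the stretching of the two forming bonds in the imaginary mode. Where does all this place the transition state on the path? The blind forecast that the transition state would be central does not hold: this is an early transition state. For steps of this kind the more reliable ωB97M-V/def2-TZVP puts the reaction energy about 3 kcal/mol higher than PBE0-D3(BJ)/def2-TZVP does, which would make it about -38 kcal/mol in free energy for this step. For steps of this kind ωB97M-V/def2-TZVP puts the barrier about 3 kcal/mol higher than PBE0-D3(BJ)/def2-TZVP does.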